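In the reactant of `COc1ccc(/[N:1]=[CH:8]/[O:4][C:6](C)=O)cc1>>COc1ccc([N:1]([CH:8]=[O:4])[C:6](C)=O)cc1`, N1 carries a para-methoxyphenyl ring and a double bond to C8. C8 bears one hydrogen and O4, and O4 is joined to C6, the carbonyl carbon of an acetyl group. On the product side N1 holds three groups: the ring, the formyl group built from C8 and O4, and the acetyl group. So N1-C6 forms and O4-C6 breaks, while C8-O4 rises to a double bond and C8-N1 drops to a single bond. As drawn, from left to right, this step is a Mumm rearrangement.

How high should the barrier be? The forecaster pictured N1, C8, O4 and C6 in a cyclic arrangement at the saddle point. It reasoned that this arrangement would force the nitrogen lone pair and C6 into an awkward angle of approach. It assumed that the gas phase would offer no proton shuttle and no solvent to help the breaking bond. The forecaster thought that the methoxyphenyl ring would make N1 a better nucleophile. It judged that C6 should be a reasonably electrophilic carbon. The forecaster concluded that this help would trim the barrier only a little, with the cyclic arrangement still setting its height.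

How far down should the step run? The forecaster reasoned that the product would gain two amide-type interactions on nitrogen in place of the imidate and ester linkages. It expected a carbon-oxygen double bond at C8 to replace a carbon-nitrogen double bond. The step should therefore run clearly downhill, though two carbonyl groups on one nitrogen should temper the gain.

Now the height of the climb. The level is ωB97M-V/def2-TZVP//B3LYP-D3(BJ)/def2-SVP in the gas phase and the energies are given in electronic energy, unless something else is named; a barrier is counted from the reactant at its lowest located minimum. The calculation arrives at a barrier of 20.3 kcal/mol in electronic energy above the reactant at its lowest located minimum at ωB97M-V/def2-TZVP//B3LYP-D3(BJ)/def2-SVP in the gas phase. The blind forecast of 27.0 kcal/mol for the barrier in electronic energy above the reactant at its lowest located minimum at ωB97M-V/def2-TZVP//B3LYP-D3(BJ)/def2-SVP in the gas phase came out 6.7 kcal/mol too high.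

From which point can the count start? The minimum at the reactant end of the path is a starting point of its own, and counted from it the calculation has a barrier of 20.3 kcal/mol in electronic energy above the minimum at the reactant end of the path at ωB97M-V/def2-TZVP//B3LYP-D3(BJ)/def2-SVP in the gas phase.

What do other levels make of the same saddle point? On the geometries optimised at B3LYP-D3(BJ)/def2-SVP, the saddle point's and those of the minima on both sides, the barrier in electronic energy above the reactant at its lowest located minimum in the gas phase comes to 18.7 kcal/mol at B3LYP-D3(BJ)/def2-SVP, 23.6 kcal/mol at M06-2X/6-31G(d), 18.1 kcal/mol at PBE0-D3(BJ)/def2-TZVP, 20.6 kcal/mol at ωB97X-D/def2-TZVP and 20.3 kcal/mol at ωB97M-V/def2-TZVP.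

Each level can also be held against the one that supplied the geometries. Set against B3LYP-D3(BJ)/def2-SVP, M06-2X/6-31G(d)//B3LYP-D3(BJ)/def2-SVP raises the barrier, counted from the reactant at its lowest located minimum, by 4.9 kcal/mol, both in electronic energy in the gas phase. In the same comparison, set against B3LYP-D3(BJ)/def2-SVP, ωB97X-D/def2-TZVP//B3LYP-D3(BJ)/def2-SVP raises the barrier, counted from the reactant at its lowest located minimum, by 1.9 kcal/mol, both in electronic energy in the gas phase. Last in this comparison, set against B3LYP-D3(BJ)/def2-SVP, PBE0-D3(BJ)/def2-TZVP//B3LYP-D3(BJ)/def2-SVP moves the barrier, counted from the reactant at its lowest located minimum, by 0.6 kcal/mol, which counts as about the same, both in electronic energy in the gas phase.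

What does a surrounding solvent do? Going from the gas phase to a conductor-like polarizable continuum model of toluene at B3LYP-D3(BJ)/def2-SVP, in electronic energy, moves the barrier, counted from the reactant at its lowest located minimum, by 0.3 kcal/mol, which counts as about the same. For the other solvent, going from the gas phase to a conductor-like polarizable continuum model of acetonitrile at B3LYP-D3(BJ)/def2-SVP, in electronic energy, moves the barrier, counted from the reactant at its lowest located minimum, by 0.6 kcal/mol, which counts as about the same.

Where does the step lead? The path shows a -15.7 kcal/mol reaction energy in electronic energy between the minima at the two ends of the path at ωB97M-V/def2-TZVP//B3LYP-D3(BJ)/def2-SVP in the gas phase. The same path shows a -16.8 kcal/mol reaction energy in electronic energy between the minima at the two ends of the path at B3LYP-D3(BJ)/def2-SVP in the gas phase. The two sides show a -17.4 kcal/mol reaction energy in electronic energy between the separate, relaxed molecules of the two sides at ωB97M-V/def2-TZVP//B3LYP-D3(BJ)/def2-SVP in the gas phase. The blind forecast of -12.0 kcal/mol for the reaction energy in electronic energy between the separate, relaxed molecules of the two sides at ωB97M-V/def2-TZVP//B3LYP-D3(BJ)/def2-SVP in the gas phase came out 5.4 kcal/mol too high.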